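`C[C:7](C)=[S+:4][O-:6].O=C(C(F)(F)F)[C:8]1=[CH:2]CCC1`

Two bonds have to be made in this step, C7-C8 and O6-C2, and the drawn double bonds C7-S4 and C8-C2 each drop to a single bond. The reaction as drawn is `C[C:7](C)=[S+:4][O-:6].O=C(C(F)(F)F)[C:8]1=[CH:2]CCC1>>C[C:7]1(C)[S:4][O:6][C@H:2]2CCC[C@@:8]12C(=O)C(F)(F)F`. As drawn, from left to right, this step is a 1,3-dipolar cycloaddition of a sulfine (a thiocarbonyl oxide) to an alkene. The group on the reacting carbon of the ring sits under the dipole's middle atom, and the ring that holds the reacting double bond points away from that atom.

Reading the two molecules one at a time sets out what has to be joined. In `C[C:7](C)=[S+:4][O-:6]` the carbon C7 carries two methyl groups and is double-bonded to S4, which bears the formal positive charge, and S4 is joined to O6, which bears the formal negative charge. The atoms C7 and O6 are the two ends of this chain of three atoms. In `O=C([C:8]1=[CH:2]CCC1)C(F)(F)F` the double bond C8-C2 lies in a ring of five carbon atoms; C8 carries a carbonyl group, whose carbon also bears a trifluoromethyl group, and C2 carries one hydrogen. In `C[C:7]1(C)[S:4][O:6][C@H:2]2CCC[C@:8]21C(=O)C(F)(F)F` C7 is bonded to C8 and O6 to C2, so a new ring of five atoms closes, running C7, S4, O6, C2, C8, and it shares the bond C8-C2 with the carbocycle. The sulfur S4 there has single bonds to C7 and O6 and no formal charge. The two methyl groups stay on C7 and the carbonyl group stays on C8.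

Barriers are counted from the complex of the two partners; unless something else is named they are given in electronic energy, in the gas phase, at B3LYP-D3(BJ)/def2-SVP. By bond order is meant the Wiberg bond order in the IAO basis, by charge the IAO charge. The drawings leave three things open: the height of the barrier, the place of the transition state on the path, and the way the two new bonds share out their change.

How high is the barrier? The calculation gives a 14.0 kcal/mol barrier in electronic energy above the complex of the two partners at B3LYP-D3(BJ)/def2-SVP in the gas phase. Beside it stands a 21.4 kcal/mol barrier in electronic energy above the complex of the two partners at ωB97M-V/def2-TZVP//B3LYP-D3(BJ)/def2-SVP in the gas phase.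

Where does the transition state lie? The transition state comes at 33% of the stretch of the path in which the bonds change. Judged by how far the bond changes have come, the transition state is early.

The two new bonds are C7-C8 and O6-C2. Do they change together, or one after the other? Along the path C7-C8 lags behind O6-C2. In figures, O6-C2 reaches half of its change at 28% of the stretch of the path in which the bonds change, and C7-C8 reaches half of its change at 68% of that stretch.

The atoms to watch along the path are C7 and C8 on one side and O6 and C2 on the other. At 49% of the stretch of the path in which the bonds change the electronic energy at B3LYP-D3(BJ)/def2-SVP in the gas phase is 12.7 kcal/mol above the complex of the two partners, with C7-C8 at 2.66 Å (bond order 0.28), O6-C2 at 1.54 Å (0.79). Again the eye goes to C7-C8 and to O6-C2. At 97% of that stretch the energy is -9.1 kcal/mol, with C7-C8 at 1.79 Å (bond order 0.82), O6-C2 at 1.43 Å (0.94). The point at 97% of that stretch is not the path's end: its energy stands 10.9 kcal/mol above the minimum at the product end of the path. The step has a -20.0 kcal/mol reaction energy in electronic energy between the minima at the two ends of the path at B3LYP-D3(BJ)/def2-SVP in the gas phase.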